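`COC(OC)[C:3](=[CH2:1])[N-:5][N+:7]#[C:2]c1ccccc1>>COC(OC)[C:3]1=[N:5][N:7]=[C:2](c2ccccc2)[CH2:1]1`

`FC(F)[C:3](=[CH2:1])[N-:5][N+:7]#[C:2]c1ccccc1>>FC(F)[C:3]1=[N:5][N:7]=[C:2](c2ccccc2)[CH2:1]1`

One class holds both reactions shown: taken from left to right as drawn, either one is a 1,5-electrocyclisation of an N-vinyl nitrile imine.

The dimethoxymethyl member and the difluoromethyl member share one open chain on the left-hand side: a methylene carbon C1 doubly bonded to C3, C3 singly bonded to N5, N5 singly bonded to N7, and N7 triply bonded to C2, which carries a phenyl group. N5 bears a formal negative charge and N7 a formal positive charge. The right-hand side of each reaction is a neutral five-membered ring. Going round it, one meets C3, N5, N7, C2 and C1. The bond present on the right-hand side and absent from the left-hand side is C2-C1, a new bond that closes the ring. N5-C3 rises to a double bond. C3-C1 drops to a single bond. C2-N7 drops from a triple to a double bond. Both formal charges are gone on the right-hand side.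

The one group changed is the substituent on C3: a dimethoxymethyl group in the dimethoxymethyl member, a difluoromethyl group in the difluoromethyl member. On the left-hand side it stands on C3, the alkene carbon that also holds N5. On the right-hand side it stands on C3 as well, the ring carbon between N5 and C1. On both sides, then, the group sits directly on an atom whose bonds change. Its own carbon is the point of attachment, and its two oxygen atoms or two fluorine atoms lie one bond further off.

Lower means further towards the negative; at 1.0 kcal/mol or less apart, two reaction energies are too close to call; reactants and products keep the structures optimised at B3LYP-D3(BJ)/def2-SVP, where their harmonic frequencies are computed as well; the reaction energies compared come from the single level B3LYP-D3(BJ)/def2-SVP, for the gas phase; right-hand side less left-hand side, taken between the reactant and the product, each at its lowest located minimum: that is either member's reaction energy; free energy is meant at 298.15 K, with each molecule as an ideal gas at 1 atm.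

For the reaction energy in electronic energy the calculation returns -40.3 kcal/mol for the dimethoxymethyl member and -38.7 kcal/mol for the difluoromethyl member: the dimethoxymethyl member is lower in reaction energy by 1.6 kcal/mol.

In free energy the dimethoxymethyl member shows a reaction energy of -36.7 kcal/mol, the difluoromethyl member one of -35.1 kcal/mol; the difference comes to 1.6 kcal/mol, and the lower value belongs to the dimethoxymethyl member.

The difference, the difluoromethyl member's reaction energy less the dimethoxymethyl member's, is what a formal exchange would cost or give: the difluoromethyl member's reaction forwards together with the dimethoxymethyl member's backwards.

The shifts from electronic energy to free energy are +3.6 kcal/mol (the dimethoxymethyl member) and +3.6 kcal/mol (the difluoromethyl member); the difference is +1.6 kcal/mol both times: unchanged to the tenth.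

For this class the count runs over 86 pairs, which draw on 59 reactions: this change of the kind of energy shifts a reaction energy by 3.6 kcal/mol and the difference within a pair by 0.3 kcal/mol, median sizes; in eight pairs out of ten the difference changes by at most 0.7 kcal/mol; 54 pairs can be ranked in electronic energy, and in free energy the ranking is unchanged in 49, reversed in none and lost, as too close, in 5; this pair was itself counted for the class.

Looking ahead to the next pair of this class, no correction is applied: the difference in electronic energy is taken over in free energy, and eight times out of ten that misses by 0.7 kcal/mol or less; the lower member stays the lower in 49 of 54 pairs that can be ranked; one reaction energy alone shifts by 3.6 kcal/mol in the median, at least double the 0.3 kcal/mol of a difference; the accuracy of the harmonic treatment is not what these counts test.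

The rule holds exactly here: the difference is the same to the tenth at both settings; the ranking is the same both times: the dimethoxymethyl member lies lower in electronic energy and in free energy.

How often such an estimate holds was counted on some computed cases of the class; for further cases it may hold less often.

The electronic reaction energies are better taken from ωB97M-V/def2-TZVP, which on the same geometries gives -51.7 kcal/mol for the dimethoxymethyl member and -50.5 kcal/mol for the difluoromethyl member.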